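`COC(=O)[N-:4]/[N+:5](C)=[N:3]/C.N#CC[CH:6]=[CH2:1]>>COC(=O)[N:4]1[N:5](C)[N:3](C)[C@@H:6](CC#N)[CH2:1]1`

`COC(=O)[N-:4]/[N+:5](C)=[N:3]/C.COC(=O)[CH:6]=[CH2:1]>>COC(=O)[N:4]1[N:5](C)[N:3](C)[C@H:6](C(=O)OC)[CH2:1]1`

Taken from left to right as drawn, the one reaction is a 1,3-dipolar cycloaddition of an azimine to an alkene and so is the other.

The cyanomethyl member and the methoxycarbonyl member start from the same azimine, a chain of three nitrogens: N3, N5 and N4. N3 carries a methyl group and is double-bonded to N5, which carries a methyl group and a formal plus charge. N4 carries a formal minus charge and a methoxycarbonyl group that both members share. The partner on each left-hand side is an alkene with the double bond C6-C1. C1 is a bare methylene end, and C6 holds one hydrogen and the group that varies.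

Each right-hand side is one molecule with a ring of five atoms: N4, N5, N3, C6 and C1, with C1 closing back onto N4. Two new bonds stand there that the left-hand side lacks, N3-C6 and N4-C1. N3-N5 drops to a single bond, and C6-C1 drops to a single bond. The formal charges on N5 and N4 are gone.

The changed group sits on C6, an atom whose bonds change, on both sides of each reaction. In the cyanomethyl member, a methylene is bonded to C6 and the cyano group stands on that methylene, one atom out from C6. In the methoxycarbonyl member, the carbonyl carbon of the ester group is bonded directly to C6. On the right-hand side, C6 is the ring carbon between N3 and C1.

One definition serves both members: right-hand side less left-hand side, taken between the separate, relaxed molecules of the two sides; the reaction energies compared are electronic ones, from the single level B3LYP-D3(BJ)/def2-SVP; two reaction energies within 1.0 kcal/mol of each other are too close to call; otherwise the more negative one is named as the lower; structures are not part of the comparison: reactants and products are the gas-phase ones in both media.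

The cyanomethyl member's reaction energy in the gas phase amounts to -44.1 kcal/mol, the methoxycarbonyl member's to -40.7 kcal/mol; the difference comes to 3.4 kcal/mol, and the lower value belongs to the cyanomethyl member.

In a conductor-like polarizable continuum model of toluene, -41.3 kcal/mol is computed as the reaction energy of the cyanomethyl member, -37.5 kcal/mol as that of the methoxycarbonyl member: a difference of 3.8 kcal/mol, and the cyanomethyl member lies lower.

On paper, the methoxycarbonyl member's reaction forwards and the cyanomethyl member's backwards add up to an exchange, whose energy is the methoxycarbonyl member's reaction energy less the cyanomethyl member's.

Between the gas phase and the conductor-like model of toluene the shifts in reaction energy are +2.8 kcal/mol for the cyanomethyl member, +3.2 kcal/mol for the methoxycarbonyl member: the difference goes from +3.4 kcal/mol to +3.8 kcal/mol, a change of 0.4 kcal/mol.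

For this class the count runs over 289 pairs, which draw on 214 reactions: 0.5 kcal/mol is the median size of a difference's change, 3.3 kcal/mol that of a reaction energy's shift; in eight pairs out of ten the change is 0.9 kcal/mol or less; 224 pairs can be ranked in the gas phase, and in the conductor-like model of toluene the ranking is unchanged in 207, reversed in none and lost, as too close, in 17; that count includes this pair.

For a pair of the class that was not counted, carry the difference in the gas phase over unchanged; eight times out of ten the difference in the conductor-like model of toluene lies within 0.9 kcal/mol of that; of the 224 ranked pairs the ranking survives in 207; one reaction energy alone shifts by 3.3 kcal/mol in the median, at least double the 0.5 kcal/mol of a difference; the 0.9 kcal/mol reflects how the differences scatter, not how accurate the continuum model is.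

For this pair the rule is off by 0.4 kcal/mol, a miss within the 0.9 kcal/mol that covers eight pairs in ten; and the cyanomethyl member keeps the lower reaction energy from the gas phase to the conductor-like model of toluene.

How often such an estimate holds was counted on some computed cases of the class; for further cases it may hold less often.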